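Notes for later. The first reaction is `CN1[C:8](=[O:1])C[CH:2](C)[CH:7]1[OH:13]>>CN([C:8]1([OH:1])C[CH:2]1C)[CH:7]=[O:13]`, and the second reaction is `[H]/N=[N:9]/C=[C:4](/N)[CH:10](C)C>>C[CH:10](C)[N:9]([NH-])C=[C:4]=[NH2+]`.

What goes in for the first reaction is a ring of five atoms. Start at the ring nitrogen, which carries a methyl group, and go round: C8, a carbonyl carbon with O1 on it; then an unlabelled methylene; then C2, which bears a methyl group and a hydrogen; then C7, which bears a hydrogen and a hydroxy group and closes back to the nitrogen. H13 is the hydroxy hydrogen, sitting on O13.

Two bonds form and two break. C7-C2 breaks and the ring opens. C2-C8 forms and closes a new ring of three atoms: C2, C8 and the methylene carbon. H13 crosses over: O13-H13 breaks and O1-H13 forms. C7-O13 rises to a double bond and C8-O1 drops to a single bond. At the transition state the reacting atoms form a ring of six atoms; going round it gives C2, C8, O1, H13, O13, C7.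

Atom by atom, worth doing once. C8 starts with a double bond to O1, plus the nitrogen and the methylene; it ends with four single bonds, to O1, the nitrogen, the methylene and C2. C7 starts with the nitrogen, C2, O13 and its hydrogen; it ends with the nitrogen, its hydrogen and a double bond to O13. C2 keeps its methyl group, its hydrogen and the methylene, and trades C7 for C8. The nitrogen stays bonded to both C7 and C8. New at the end: the three-membered ring, a hydroxy group on C8, and a formyl group on the nitrogen with C7 as its carbon. The level is ωB97M-V/def2-TZVP on geometries from B3LYP-D3(BJ)/def2-SVP in the gas phase throughout; each barrier is counted from the minimum at the reactant end of the path. A frequency calculation at B3LYP-D3(BJ)/def2-SVP gives the zero-point and thermal terms; the temperature is 298.15 K. For the first reaction, in kcal/mol: 92.8 in electronic energy, 87.7 with zero-point energy, 87.5 as an enthalpy, 88.3 as a free energy (harmonic, 1 atm), 88.1 as a free energy (low modes after Grimme, 1 M).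

Now the open chain. What goes in for the second reaction has a terminal nitrogen with its hydrogen, doubly bonded to N9. N9 is bonded to an unlabelled chain carbon with one hydrogen, and that carbon is doubly bonded to C4. C4 bears an amino group and C10, and C10 is the centre of an isopropyl group, with two methyl groups and a hydrogen.

Two bonds change by the list: C10-N9 forms and C10-C4 breaks. The isopropyl group moves from C4 across to N9, past the chain carbon between them. N9 ends with three single bonds, to the terminal nitrogen, the chain carbon and C10. C4 ends with two double bonds, one to the chain carbon and one to the nitrogen of the former amino group. The end of the drawing carries formal charges: minus on the terminal nitrogen, plus on the nitrogen at C4. All hydrogens stay on the atoms that carry them at the start. From electronic energy to free energy, the second reaction's barrier in kcal/mol reads 92.6 (electronic energy), 89.7 (zero-point energy added), 89.7 (enthalpy), 89.4 (free energy, harmonic, 1 atm), 89.6 (free energy, low modes after Grimme, 1 M). A move of the standard state from 1 atm to 1 M changes neither free-energy barrier: one species goes in and one saddle point comes out in each reaction. What is left of the last step once the standard state is set aside, -0.2 in the first reaction and +0.2 kcal/mol in the second, is the low modes' treatment after Grimme.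

Back to the two drawings. Both reactions break a carbon-carbon bond. The new bond between heavy atoms is carbon-carbon in the first reaction and carbon-nitrogen in the second reaction. The first reaction has two oxygens and a ring at both ends of the arrow; the second reaction has three nitrogens and a chain at both ends. For the ring and the chain side by side, one or more of the bonds that form or break in the first reaction end at a hydrogen atom, in the second reaction none does; both start from one molecule and end as one; the two are paired because their electronic barriers lie within 5.0 kcal/mol, their heavy atoms within three, they share no molecule and are not of one class. In electronic energy the two barriers lie within 1.0 kcal/mol of each other; in free energy (low modes after Grimme, 1 M) the second reaction's is the higher by 1.5 kcal/mol. Step by step, the first reaction's barrier less the second's changes by -2.2 with zero-point energy, by -0.2 on the way to enthalpy, by +1.1 on the way to free energy and by -0.4 kcal/mol in the last step: together -1.7 kcal/mol, from +0.2 kcal/mol in electronic energy to -1.5 kcal/mol in free energy (low modes after Grimme, 1 M); a plus raises the first reaction's barrier against the second's. The largest of the four parts is that of zero-point energy; among pairs of this kind (a hydrogen at the changing bonds in one reaction alone; both from one molecule to one) chosen as this one is, computed alike, in which one step leads at all, it is that step in 74 of every 100; the parts of zero-point energy and of the step to free energy have opposite signs. With zero-point energy the first reaction's barrier changes by -5.1 and the second reaction's by -2.9 kcal/mol: the lower step is the first reaction's. O13-H13 is the hydroxy bond of the ring as drawn: O13 hangs on C7, the ring carbon between the nitrogen and C2. Before anything changes the first reaction has eleven bonds to hydrogen as drawn, the second eleven. Above 2,500 cm-1 the first reaction has eleven modes in the reactant and ten at the saddle point, the second eleven and eleven; in both the first count equals the number of bonds to hydrogen atoms; O13-H13, the one bond to hydrogen that breaks in the first reaction, stands beside one such mode that is missing at its saddle point; the second reaction has no bond to hydrogen that breaks and keeps every such mode. The modes above 2,500 cm-1 move the first reaction's barrier by -5.3 and the second's by -0.2 kcal/mol: the first reaction's part is the lower; all other modes together move the first's by +0.2 and the second's by -2.7 kcal/mol. The zero-point step is the lower where a hydrogen is among the atoms whose bonds form or break, as in 79 of 100 pairs of this kind; here every pair of the kind is counted, whichever step leads, and only the two zero-point steps are compared. The modes above 2,500 cm-1 are the stretches of the bonds to hydrogen; in the first reaction the hydrogen whose bond breaks has no such stretch at the saddle point, and that stretch's zero-point energy comes off the barrier; of the gap of 5.1 kcal/mol that the modes above 2,500 cm-1 put between the two zero-point steps, all other modes together close 2.9 kcal/mol again.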